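`C/[N+:8]([CH2-:7])=[CH:5]\C#N.CO[CH:6]=[CH2:4]`

We start with what is on the board. In `[CH2-:7]/[N+:8](C)=[CH:5]/C#N` C5 carries the cyano group, C7 is a methylene end, and N8 between them carries a methyl group. The other partner is an alkene with a methylene end at C4 and a substituted end at C6: `[CH2:4]=[CH:6]OC` has the methoxy group on C6, and `[CH2:4]=[CH:6]C` has the methyl group there. Two bonds form in the same step, C5-C6 and C7-C4. The methoxy product `CO[C@@H]1CCN(C)[C@@H]1C#N` has a five-membered ring. Both members are endo. The one change sits on an atom that gains a bond.

What would we expect from the structures alone? The forecaster reasoned that the cyano group on C5 would pull electron density out of the dipole. It reasoned that the barrier should then depend on how well the alkene can donate. A methoxy group on C6 should donate strongly through its oxygen lone pair. The forecaster mistakenly thought that this group should also concentrate the filled orbital of the alkene on C6, the partner of C5, though in an enol ether that orbital is larger on the far carbon, here C4. A methyl group should donate only weakly. The forecaster expected the methoxy member to have the lower barrier, and it guessed a size for the gap.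

Unless something else is named, an energy here is an electronic energy at ωB97M-V/def2-TZVP on geometries from B3LYP-D3(BJ)/def2-SVP in the gas phase, and a barrier is counted from the separated molecules. The blind forecast that the methoxy member would have the lower barrier does not hold: the barrier in electronic energy above the separated molecules at ωB97M-V/def2-TZVP//B3LYP-D3(BJ)/def2-SVP in the gas phase for the methyl member, 3.1 kcal/mol, is lower than that for the methoxy member, 4.8 kcal/mol. On the size of the effect, the blind forecast of 3.5 kcal/mol for the gap by which the methoxy member would lie below the other, both barriers taken in electronic energy above the separated molecules at ωB97M-V/def2-TZVP//B3LYP-D3(BJ)/def2-SVP in the gas phase, came out 5.2 kcal/mol too large. Setting the two members side by side, the barrier in electronic energy above the separated molecules at ωB97M-V/def2-TZVP//B3LYP-D3(BJ)/def2-SVP in the gas phase of the methoxy member lies 1.7 kcal/mol above that of the methyl member.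

Now we look at the transition states, one bond at a time. The group we changed stands on C6. The next bond to ask about is C5-C6. C5-C6 at the transition state of the methoxy member, 2.56 Å, is longer than that bond at the transition state of the methyl member, 2.49 Å. Then we turn to the methylene end of the alkene. C7-C4 at the transition state of the methoxy member, 2.23 Å, is shorter than that bond at the transition state of the methyl member, 2.31 Å. Inside each transition state we can hold the two new bonds against each other. C7-C4 at the transition state of the methoxy member, 2.23 Å, is shorter than C5-C6, 2.56 Å, and C7-C4 at the transition state of the methyl member, 2.31 Å, is shorter than C5-C6, 2.49 Å.

Bond orders are Wiberg bond orders in the IAO basis, at B3LYP-D3(BJ)/def2-SVP. On that measure, how far has each new bond come? The two members are about the same in the share of its change in bond order that C5-C6 has made and the share of its change in bond order that C7-C4 has made, all at the transition state. For the place on the path, the transition state is early in both members.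

Where does the step end? The reaction energy in electronic energy between the separate, relaxed molecules of the two sides at ωB97M-V/def2-TZVP//B3LYP-D3(BJ)/def2-SVP in the gas phase for the methoxy member, -61.0 kcal/mol, is higher than that for the methyl member, -63.6 kcal/mol. One more pair of barriers belongs on the board. The barrier in electronic energy above the separated molecules at B3LYP-D3(BJ)/def2-SVP in the gas phase for the methyl member, -0.3 kcal/mol, is lower than that for the methoxy member, 1.0 kcal/mol.

Does the C5-C6 distance at the transition state go along with the barrier here?

In this pair the lower barrier in electronic energy above the separated molecules at ωB97M-V/def2-TZVP//B3LYP-D3(BJ)/def2-SVP in the gas phase goes with the shorter C5-C6 distance at the transition state.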